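A: The forecaster could see the structures and the bonds that change, and it saw no number of the calculation. The step as drawn is `C(OC([C:7](C[C@@](C(OCC)=O)(O)C)=[CH2:5])=O)C.C[N:1]([CH2:4])C>>[C:7]([CH2:5][CH2:4][N:1](C)C)(C[C@](C(OCC)=O)(C)O)C(OCC)=O`

B: What kind of step is that?

A: The drawing shows an attack of a carbon radical on the methylene carbon of an alkene that bears a carbonyl group.

B: Which atoms are involved?

A: C4 of the dimethylaminomethyl radical bonds to C5 of the substrate. C5-C4 forms and C5-C7 becomes a single bond. C7 bears the ester group and the chain with the hydroxy group.

B: What did the forecaster make of the two partners?

A: The forecaster reasoned that the lone pair on N1 should stabilise the radical at C4 and make it strongly nucleophilic. It expected the ester group to lower the alkene's acceptor orbital, above all at C5. Attack at C5 should be open, with the substituents on C7 and the hydroxy ester chain remote.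

B: And the look of the transition state?

A: The forecaster expected a strongly exothermic step, with a carbon-carbon sigma bond replacing a pi bond and a stabilised radical forming. The transition state should therefore be early, with C5-C4 long and the double bond only slightly stretched.

B: What about the height of the barrier?

A: The forecaster expected the polar match and charge transfer to lower the barrier from separated partners. It expected the bound partners to sit lower through weak contacts, and that part of this stabilisation would be lost at the saddle point. That loss should add to the climb from the bound pair.

B: What stands behind the numbers?

A: Counting starts at the complex of the two partners, with gas-phase electronic energy. The source of the structures and energies is OrbMol v2, a neural network potential.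

B: How high is it, then?

A: The calculation finds a barrier that comes to 1.2 kcal/mol. The blind guess of 6.0 kcal/mol for the barrier lay 4.8 kcal/mol too high. The start is one located arrangement of the partners, in one conformer, which need not be the lowest.

B: And the step as a whole?

A: It carries a reaction energy that comes to -22.6 kcal/mol between the path's two minima.

B: What do the bonds at the alkene look like?

A: The optimised structures have C5-C7 at 1.33 Å at the start of the path, C5-C7 measuring 1.35 Å at the saddle and C5-C7 measuring 1.48 Å at the path's end.

B: And on the side of the nitrogen?

A: The same three structures have an N1-C4 length of 1.37 Å at the path's reactant end, N1-C4 measuring 1.36 Å in the transition state and N1-C4 measuring 1.45 Å at the path's product end.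

B: Now the new bond.

A: The product has a C5-C4 length of 1.55 Å at the product end. The saddle point shows C5-C4 measuring 2.42 Å at the saddle. The guess of 2.40 Å for C5-C4 proved 0.02 Å too short. The potential imitates ωB97M-V/def2-TZVPD.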